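`C/[N+:2]([CH2-:5])=[CH:1]\C#N.FC(F)(F)C(F)(F)[CH:7]=[CH2:6]`

Two new bonds, C1-C6 and C5-C7, are the ones to find in `C/[N+:2]([CH2-:5])=[CH:1]\C#N.FC(F)(F)C(F)(F)[CH:7]=[CH2:6]>>C[N:2]1[CH2:5][C@@H:7](C(F)(F)C(F)(F)F)[CH2:6][C@H:1]1C#N`. The step drawn here, read from left to right, is a 1,3-dipolar cycloaddition of an azomethine ylide to an alkene. The left side holds two molecules. The ylide carries a formal positive charge on N2 and a formal negative charge on C5, a methylene carbon bonded to N2. N2 also bears a methyl group and is double-bonded to C1, which holds one hydrogen and a cyano group. The alkene has a methylene end, C6, double-bonded to C7, and C7 holds one hydrogen and a pentafluoroethyl group. The right side holds one neutral molecule built on a five-membered ring, whose atoms run N2, C5, C7, C6, C1 and back to N2. C1-C6 forms between the cyano-bearing carbon of the ylide and the methylene end of the alkene. C5-C7 forms between the methylene carbon of the ylide and the alkene carbon that holds the pentafluoroethyl group. C6-C7 drops to a single bond. The carbon-nitrogen double bond of the ylide appears as a single bond in the product, and both formal charges are gone. The drawing shows no bond lost outright. In the product, N2 has three carbon neighbours: C1, C5 and the methyl carbon. C7 also has three: C5, C6 and the ring-bound carbon of the pentafluoroethyl group. C1 has C6, the cyano carbon and N2 as its neighbours besides its hydrogen. C1 and C7 are drawn as stereocentres, with the configuration specified at each. A reaction energy is the difference between the separate, relaxed molecules of the two sides; electronic energies in the gas phase are used throughout; the two levels differ in how the energy is computed, not in the structures: the geometries are those of B3LYP-D3(BJ)/def2-SVP. This step's reaction energy is -62.5 kcal/mol at M06-2X/def2-TZVP and -67.0 kcal/mol at ωB97M-V/def2-TZVP; the shift is -4.5 kcal/mol. Among the 449 steps counted for this class, the median shift is -4.5 kcal/mol, with eight of ten between -5.3 kcal/mol and -3.6 kcal/mol; this step is among those counted and lies inside that span. For a further step of this class, the class's rule gives that step's reaction energy at ωB97M-V/def2-TZVP as the one at M06-2X/def2-TZVP less 4.5 kcal/mol, usually to within 0.9 kcal/mol, that span's farthest reach from its median; it is the shift's spread that the margin measures: how near either level comes to the true value is another matter. On this step -62.5 kcal/mol less 4.5 kcal/mol gives -67.0 kcal/mol, which is the value computed at ωB97M-V/def2-TZVP to the tenth.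

How often such an estimate holds was counted on some computed cases of the class; for further cases it may hold less often.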